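Student: Which bonds change in `[H]/[N:7]=[C:9]([O:1]C)/[C:5](O)=[CH:3]/N>>C[O:1][CH:3](N)[C:5](O)=[C:9]=[NH:7]`, and how far is the barrier of such a step corrected?

Tutor: C3-O1 has to be made and C9-O1 has to be broken. A carbon-oxygen bond forms, a carbon-oxygen bond breaks, a carbon-carbon single bond becomes a double bond and a carbon-carbon double bond becomes a single bond: this pattern the step shares with the other members of its class, steps that start from one molecule, all from two public data sets, all recomputed at one level. In the steps of one class the same bonds change and the same ones share an atom; the members have at most 10 non-hydrogen atoms.

Start with the reactant, `[H]/[N:7]=[C:9]([O:1]C)/[C:5](O)=[CH:3]/N`. It is one open molecule of eight non-hydrogen atoms, built on a chain of three carbons, C3, C5 and C9, with N7 at the end of it. N7 carries a hydrogen and is double-bonded to C9. C9 also holds O1, the oxygen of a methoxy group, and that end of the molecule is an imidate. A single bond joins C9 to C5. C5 bears a hydroxyl group and a double bond to C3, and C3 bears one hydrogen and an amino group, giving an enol and an enamine on the same carbon-carbon double bond.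

O1 is the atom that exchanges one carbon partner for another. C5-C3 drops to a single bond, and C9-C5 rises to a double bond. At the saddle point four of the five labelled atoms, O1, C3, C5 and C9, form a ring, and N7 lies outside it.

The product, `C[O:1][CH:3](N)[C:5](O)=[C:9]=[NH:7]`, has a saturated C3 bearing the methoxy group, the amino group and one hydrogen. C9 now bears no oxygen and holds double bonds to C5 and N7, a ketenimine unit.

One level throughout, B3LYP-D3(BJ)/def2-SVP, geometries and harmonic frequencies included; 298.15 K, an ideal gas at 1 atm; in this class one molecule passes through the saddle point; each barrier is taken from the minimum at the reactant end of the path. From electronic to Gibbs free energy a barrier adds three changes: zero-point energy, thermal enthalpy, and entropy times minus the temperature. -3.1 kcal/mol: that is the correction of this step, whose barrier is 68.4 kcal/mol in electronic energy and 65.3 kcal/mol in free energy. A lone molecule gives up neither its translation nor much of its rotation on the way up, so the entropy term stays small: -0.4 kcal/mol. Counted over 284 of the class's steps, the correction has a median of -2.2 kcal/mol; the middle four fifths reach from -3.3 kcal/mol to -0.7 kcal/mol; the step told here lies inside that range. On a further step of the class take 2.2 kcal/mol off the electronic barrier and keep a margin of 1.5 kcal/mol: that held in at least four of five counted steps. Here: 68.4 kcal/mol less 2.2 kcal/mol leaves 66.2 kcal/mol, against 65.3 kcal/mol computed: 0.9 kcal/mol apart, inside the margin.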